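`C[N:6]=[N+:8]=[N-:7].C[C:5](C)=[CH2:2]>>C[N:6]1[N:8]=[N:7][CH2:2][C:5]1(C)C`

`C=C[N:6]=[N+:8]=[N-:7].C[C:5](C)=[CH2:2]>>C=C[N:6]1[N:8]=[N:7][CH2:2][C:5]1(C)C`

The two reactions drawn here belong to one class: read from left to right, each is a 1,3-dipolar cycloaddition of an azide to an alkene.

The single change between the two structures is the group on N6: the methyl member carries a methyl group there, the vinyl member a vinyl group. That group sits directly on a reacting atom, as N6 is one of the two azide atoms that receive a new bond. Each azide is a chain of three nitrogens, with N6 at one end, N8 in the middle with a formal positive charge, and N7 at the other end with a formal negative charge. The partner in both members is isobutene, whose C5 bears two methyl groups and whose C2 is the methylene end. Two bonds form, N6-C5 and N7-C2. No bond breaks as drawn: C5-C2 drops to a single bond, and N6-N8 drops to a single bond. The products are triazolines, each a five-membered ring of N6, N8, N7, C2 and C5, with a double bond drawn between N8 and N7. The vinyl group's own double bond is drawn unchanged.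

A barrier means, for both members, the height above the separated molecules; every barrier below is an electronic energy at B3LYP-D3(BJ)/def2-SVP; no structure is optimised anew in the solvent model: the geometries are the gas-phase ones; at 1.0 kcal/mol or less a gap counts as too close to call.

The barriers in the gas phase are 14.8 kcal/mol for the methyl member and 13.8 kcal/mol for the vinyl member: 1.0 kcal/mol apart, and so too close to call.

For the methyl member the barrier in a conductor-like polarizable continuum model of toluene is 15.6 kcal/mol, for the vinyl member it is 14.2 kcal/mol, a gap of 1.4 kcal/mol with the vinyl member as the lower.

The barriers move by +0.8 kcal/mol for the methyl member and by +0.4 kcal/mol for the vinyl member between the gas phase and the conductor-like model of toluene; taken as the vinyl member's barrier less the methyl member's, the gap is -1.0 kcal/mol in the gas phase and -1.4 kcal/mol in the conductor-like model of toluene, a move of 0.4 kcal/mol.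

Among 490 counted pairs that 505 reactions of the class form, a barrier's move has a median size of 0.8 kcal/mol, a gap's move one of 0.3 kcal/mol, and eight of ten gaps move by no more than 0.6 kcal/mol; where the gap is called in the gas phase, in 278 pairs, the order holds in the conductor-like model of toluene in 253, turns in none and is too close to call in 25; the count holds this pair too.

For a further pair of this class, the gap in the conductor-like model of toluene is usually found within 0.6 kcal/mol of the gap in the gas phase; the barriers themselves move at least twice as far: 0.8 kcal/mol in the median against 0.3 kcal/mol; what is counted is how the change of medium carries through a pair, not the error of the continuum model.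

With 0.4 kcal/mol, the move of this pair's gap lies within the 0.6 kcal/mol that eight of ten keep; in the gas phase the two are too close to call; in the conductor-like model of toluene the vinyl member has the lower barrier.

How often such an estimate holds was counted on some computed cases of the class; for further cases it may hold less often.

Outside that comparison, on the same geometries, the more reliable ωB97M-V/def2-TZVP gives gas-phase barriers of 21.1 kcal/mol for the methyl member and 20.9 kcal/mol for the vinyl member.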